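The step to read: `[Rh+2:2]<-1<-2<-3<-4(<-[c]5(C)[c]1(C)[c-]2([c]3(C)[c]54C)C)(<-[n:6]1c(cccc1)-c1nn2CCCCc2[cH:3]1)[O:4]C(=[O:5])C>>[Rh+2:2]<-1<-2<-3<-4<-5(<-[O:4]=C([OH:5])C)(<-[c-]6([c]4(C)[c]3(C)[c]2([c]61C)C)C)[c:3]1c(nn2CCCCc12)-c1cccc[n:6]15` Start at the tether of methylene groups, which runs from a pyrazole nitrogen round to the carbon beside C3 and closes a saturated ring. C3 carries H3. The other carbon beside C3 carries a pyridine ring, and the nitrogen of that ring, N6, sits on Rh2, the end of the walk. The origin of both geometries and energies is OrbMol v2, which is a neural network potential. In the starting complex Rh2 bears pentamethylcyclopentadienyl and acetate. O4 is the acetate atom on the metal, and O5 is the carbonyl oxygen on the same carbon. At the start C3 touches Rh2, although the drawing gives no bond. What happens here is a carbon-hydrogen cleavage at rhodium in which a bound carboxylate takes the hydrogen. By the drawing, Rh2-C3 and H3-O5 form, and C3-H3 breaks. The system is a cation with one charge, computed without a counterion.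

The forecaster worked from the drawing, the type of step and a note on the start, with no number in hand. It judged the start already prepared, with N6 on the metal, acetate held through O4 and C3 against the cationic Rh2, so opening the chelate and bringing the ring carbon in had largely been paid for, leaving the passage of H3 to the free oxygen O5. C3, the electron-rich middle carbon of the pyrazole, enriched further by the alkyl tether beside it, seemed ready to donate to the metal, which pointed to a saddle with some arenium-like character, substantial bonding between Rh2 and C3, and a proton moving late to a good internal base. The electron-rich pentamethylcyclopentadienyl ring, it reasoned, made the metal somewhat less electrophilic yet kept the carbon-metal bond strong. The main penalty looked geometric: a metallacycle fused to a heteroarene splayed the exocyclic bonds, C3 aimed less well at the metal, and the neighbouring tether added some strain. Gas-phase charge stabilisation and the internal contact between H3 and O5 seemed to keep the barrier modest, and it settled on a low figure, with the metal-carbon distance already near its final value and the proton roughly midway, slightly nearer carbon.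

Now the computed side. OrbMol v2 approximates ωB97M-V/def2-TZVPD, and a small network taught at that level on like steps corrected the electronic energies. The start is the form with one arm of the carboxylate free, and the cost of getting there from the chelate is not counted. Zero-point energy is left out of the electronic energies, and a hydrogen moves in this step. The scale is gas-phase electronic energy, from the starting form. The calculation gives a barrier that comes to 11.3 kcal/mol. The barrier rests on one initial conformer. The guess for the barrier, 8.0 kcal/mol, lay 3.3 kcal/mol too low. The end minus the start is 0.7 kcal/mol, too little to call one the lower.

On to the geometry. Rh2-C3 goes from 2.45 Å through 2.18 Å at the top of the barrier to 2.05 Å. The guess of 2.18 Å for Rh2-C3 in the transition state met the computed value. In the starting form C3-H3 is 1.08 Å, at the top of the barrier 1.34 Å. The guess for C3-H3 at the saddle point, 1.33 Å, proved 0.01 Å too short. H3-O5 runs from 1.29 Å at the top of the barrier to 0.99 Å in the final form. The angle C3-H3-O5 measures 174° at the top of the barrier. Rh2-O4 is 2.10 Å at the top of the barrier, against 2.06 Å in the starting form and 2.18 Å in the final form. In the starting form Rh2-N6 is 2.13 Å, at the top of the barrier 2.12 Å, in the final form 2.13 Å. The angle O4-Rh2-C3 measures 97° at the top of the barrier. The angle N6-Rh2-C3 goes from 78° at the top of the barrier to 78° in the final form.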